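What sits on the reacting atoms in `[N-:4]=[N+:7]=[O:6].CC(=O)OC[C:9]1=[CH:8]CCC1>>CC(=O)OC[C@:9]12CCC[C@H:8]1[N:4]=[N:7][O:6]2`? C9 bears an acetoxymethyl group and is joined to one methylene of the ring; C8 bears one hydrogen and is joined to another methylene of that ring. The step drawn here, read from left to right, is a 1,3-dipolar cycloaddition of nitrous oxide to an alkene.

What are the two molecules? The nitrous oxide, `[N-:4]=[N+:7]=[O:6]`, is a chain of three atoms: N4 at one end with a formal negative charge, N7 in the centre with a formal positive charge, and O6 at the other end. Its partner, `CC(=O)OC[C:9]1=[CH:8]CCC1`, is cyclopentenylmethyl acetate: a cyclopentene ring with its double bond between C9 and C8. The acetate ester reaches C9 through a methylene group, and the ester oxygen is bound to that methylene.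

Which atoms pair up? O6 meets C9 and N4 meets C8, so two bonds form, O6-C9 and N4-C8. The oxygen end of the chain thus joins the carbon that carries the acetoxymethyl group, and the nitrogen end joins the carbon that carries the hydrogen. C9-C8 drops to a single bond, and O6-N7 drops to a single bond. N4-N7 is drawn double in both structures.

What is new in the product, `CC(=O)OC[C@:9]12CCC[C@H:8]1[N:4]=[N:7][O:6]2`? A new ring closes through C9, O6, N7, N4 and C8, and it shares the bond between C9 and C8 with the carbocycle. C9 now bears O6, the acetoxymethyl group and two ring carbons; C8 bears N4, its hydrogen and two ring carbons. Both are drawn as stereocentres, and the formal charges are gone.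

Electronic energies in the gas phase, barriers from the separated molecules; both levels on geometries from B3LYP-D3(BJ)/def2-SVP. From M06-2X/def2-TZVP to ωB97M-V/def2-TZVP this step's barrier goes from 28.6 kcal/mol to 25.5 kcal/mol: by -3.1 kcal/mol. Over 77 steps of the class, computed alike, that change has a median of -3.1 kcal/mol; its middle eight tenths run from -3.5 kcal/mol to -2.7 kcal/mol: this step lies inside that span. In eight of ten or more of these steps the class's median, added to the barrier at M06-2X/def2-TZVP, gave the barrier at ωB97M-V/def2-TZVP to within 0.4 kcal/mol: on a next step of the class computed alike allow for that much. For this step too the sum came within the allowance: 25.5 kcal/mol, 0.0 kcal/mol from its barrier at ωB97M-V/def2-TZVP; without the median added the miss is 3.1 kcal/mol; this step is itself among the 77 steps counted.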